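In `C/[N:4]=[CH:1]/[C:9](C1CCC1)=[C:5](/C)[CH3:7]>>C[NH:4]/[CH:1]=[C:9](/C1CCC1)[C:5](C)=[CH2:7]`, the bond to be made is H7-N4 and the bond to be broken is H7-C7. The step drawn here, read from left to right, is a [1,5] sigmatropic shift of hydrogen from a methyl group, cis to the imine carbon and facing the lone pair of nitrogen, to the nitrogen of a 1-azadiene, giving a dienamine. The reactant is an azadiene: its chain runs from N4 through C1 and C9 to C5, with double bonds at C1-N4 and C5-C9 and a single bond at C9-C1. C7 is the carbon of the methyl group on C5 that holds H7, one of its three hydrogens. A methyl group stands on N4, the cyclobutyl ring stands on C9, and a second methyl group stands on C5. As drawn, the methyl group on N4 and the atom C9 lie trans across C1-N4. The product is a dienamine, in which N4 is an amine nitrogen bearing the former H7 and C7 is a methylene end with two hydrogens. Along the chain, C1-N4 drops to a single bond, C9-C1 rises to a double bond, C5-C9 drops to a single bond, and C7-C5 rises to a double bond. The new diene spans C1, C9, C5 and C7, with N4 on its C1 end. As drawn, N4 and C5 lie cis across C9-C1 in the product. A reaction energy here is the product side's energy less the reactant side's, taken between the reactant and the product, each at its lowest located minimum; in this class one molecule becomes another; geometries, harmonic frequencies and energies are all computed at B3LYP-D3(BJ)/def2-SVP in the gas phase. For this step the calculation gives a reaction energy of 1.5 kcal/mol in electronic energy and of 2.5 kcal/mol with zero-point energy: its correction is +1.0 kcal/mol. Every vibration keeps some energy even at absolute zero, its zero-point energy; as many molecules leave as entered, and what changes is how stiff the vibrations are. For the 14,077 computed steps of whatever class in which one molecule becomes another, the largest with 26 non-hydrogen atoms, the median of the corrections is 0.0 kcal/mol and four in five fall between -0.9 kcal/mol and +1.8 kcal/mol; for a step whose class is not counted, that gives: the electronic reaction energy as it stands, margin 1.8 kcal/mol. Set apart as this class, 71 counted steps show a median correction of +0.9 kcal/mol, with +0.8 kcal/mol to +1.2 kcal/mol for four in five; this step's own correction lies inside that range. The class's rule gives a further step's reaction energy with zero-point energy as its electronic reaction energy plus 0.9 kcal/mol, give or take 0.3 kcal/mol, that range's farthest reach from its median; both margins are on the correction between the two kinds of energy, neither on the level's own error. Here the rule by the count of molecules leaves 1.5 kcal/mol as it stands, and the calculation gives 2.5 kcal/mol: a gap of 1.0 kcal/mol, inside that rule's margin of 1.8 kcal/mol. With the class known, 1.5 kcal/mol plus 0.9 kcal/mol comes to 2.4 kcal/mol, which leaves 0.1 kcal/mol to the computed 2.5 kcal/mol, inside the class's margin of 0.3 kcal/mol; of the two the class's rule lands nearer.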